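`C[N:5]([C:4](C(F)F)=[O:6])[SiH:9](C)C>>C/[N:5]=[C:4](\C(F)F)[O:6][SiH:9](C)C`

`C[N:5]([C:4](c1ccc(Br)cc1)=[O:6])[SiH:9](C)C>>C/[N:5]=[C:4](\c1ccc(Br)cc1)[O:6][SiH:9](C)C`

Taken from left to right as drawn, each of the two reactions is a 1,3-shift of a silyl group from nitrogen to oxygen.

Same in the difluoromethyl member and the 4-bromophenyl member: the four atoms N5, C4, O6 and Si9, and everything that happens among them. Left-hand side of each: C4 is a carbonyl carbon, double-bonded to O6 and single-bonded to N5. N5 carries a methyl group and Si9, and Si9 bears two methyl groups and a hydrogen. Right-hand side of each: an isomer of the left, with the silyl group on oxygen and a carbon-nitrogen double bond in the middle. Bond by bond, for both members: Si9-O6 forms and Si9-N5 breaks. N5-C4 rises to a double bond, and C4-O6 drops to a single bond.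

The one thing changed from member to member is the group on C4. In the difluoromethyl member it is a single carbon bearing two fluorines and a hydrogen, so the fluorines stand on the atom bonded to C4. In the 4-bromophenyl member it is a six-membered benzene ring bonded to C4 through one ring carbon, with the bromine on the ring carbon opposite. On both sides of each reaction the group stands directly on C4, an atom whose bonds change, and next to N5 and O6.

The four reaction energies are computed at B3LYP-D3(BJ)/def2-SVP for the gas phase; both reaction energies are defined alike: the difference between the reactant and the product, each at its lowest located minimum, with the left-hand side subtracted; the four numbers rest on the structures optimised at B3LYP-D3(BJ)/def2-SVP, on which the harmonic frequencies are computed at the same level; lower means more negative or less positive, and a lower member is named only where the two differ by more than 1.0 kcal/mol; the conditions behind a free energy are an ideal gas at 1 atm for each molecule, and 298.15 K.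

For the reaction energy in electronic energy the calculation returns 4.5 kcal/mol for the difluoromethyl member and 3.3 kcal/mol for the 4-bromophenyl member; the two differ by 1.2 kcal/mol, with the 4-bromophenyl member the lower.

The reaction energies in free energy are 3.2 kcal/mol (the difluoromethyl member) and 2.5 kcal/mol (the 4-bromophenyl member), 0.7 kcal/mol from each other: no lower member is named.

The 4-bromophenyl member's reaction energy less the difluoromethyl member's equals the energy of an exchange on paper, in which the 4-bromophenyl member's reaction runs forwards and the difluoromethyl member's backwards.

The step from electronic energy to free energy changes the reaction energy of the difluoromethyl member by -1.3 kcal/mol and that of the 4-bromophenyl member by -0.8 kcal/mol; that takes the difference from -1.2 kcal/mol to -0.7 kcal/mol: a change of 0.5 kcal/mol.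

For 216 counted pairs from 160 reactions of the class, signs aside, the median is 0.9 kcal/mol for a reaction energy's shift and 0.5 kcal/mol for a difference's change, and 1.0 kcal/mol bounds the change in eight pairs out of ten; for the 95 pairs that can be ranked in electronic energy, the ranking in free energy is the same in 66, reversed in none and too close to call in 29; the pairs counted for the class include this pair.

Looking ahead to the next pair of this class, the difference in electronic energy serves as the estimate in free energy, to within 1.0 kcal/mol eight times out of ten; the ranking is kept in 66 of 95 ranked pairs; a difference changes by 0.5 kcal/mol in the median, a reaction energy on its own shifts by 0.9 kcal/mol: more, though not twice as much; the counts compare one setting with the other and give no verdict on the harmonic treatment.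

For this pair the rule is off by 0.5 kcal/mol, a miss within the 1.0 kcal/mol that covers eight pairs in ten; the ranking that can be given in electronic energy, with the 4-bromophenyl member lower, is too close to call in free energy.

How often such an estimate holds was counted on some computed cases of the class; for further cases it may hold less often.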